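Study notes on this step: `C[Si:8](C)(C)[CH2:1][C:2](CC1CC1)=[O:4]>>C[Si:8](C)(C)[O:4][C:2](CC1CC1)=[CH2:1]`. Si8-O4 has to be made and Si8-C1 has to be broken. The step drawn here, read from left to right, is a 1,3-shift of a silyl group from carbon to oxygen.

The reactant is a neutral ketone with two different arms on its carbonyl carbon. C2 carries the double bond to O4, and it is singly bonded to C1 on one side and to a side-chain methylene on the other. That methylene links C2 to a cyclopropyl ring, a three-membered carbocycle drawn intact on both sides of the arrow. C1 is a methylene carbon too, with two hydrogens, and it is the atom holding the silicon. Si8 carries three methyl groups and C1. O4 is terminal: its one neighbour is C2, and Si8 and O4 are not bonded to each other in the reactant as drawn.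

Four bonds change, all among the same four atoms: Si8, C1, C2 and O4. Besides the two silicon bonds, C1-C2 rises to a double bond and C2-O4 drops to a single bond. No hydrogen moves; the three methyl groups stay on Si8 and the cyclopropylmethyl arm stays on C2.

The product is a silyl enol ether, an isomer of the reactant, with no formal charges on either side. New in it: O4 bears the trimethylsilyl group, and C1 is a terminal methylene end doubly bonded to C2.

Electronic energies in the gas phase, barriers from the reactant at its lowest located minimum; both levels on geometries from B3LYP-D3(BJ)/def2-SVP. This step's barrier reads 34.7 kcal/mol at B3LYP/def2-SVP and 34.6 kcal/mol at B3LYP-D3(BJ)/def2-SVP, a move by -0.1 kcal/mol. That move has a median of +1.0 kcal/mol in its class (83 steps computed alike) and runs from +0.1 kcal/mol to +1.7 kcal/mol in eight of ten: this step lies under the lower end of that span. For a next step of this class computed alike: add the class's median to the barrier at B3LYP/def2-SVP and allow for 0.9 kcal/mol: in eight of ten or more of these steps the sum lay that near the barrier at B3LYP-D3(BJ)/def2-SVP. This step's own sum, 35.7 kcal/mol, misses its barrier at B3LYP-D3(BJ)/def2-SVP by 1.1 kcal/mol: more than the allowance; without the median added the miss is 0.1 kcal/mol; this step is itself among the 83 steps counted.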